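Which bonds have to be made and broken in `COCC[C:6]#[CH:7].C[S:3][OH:1]>>COCC[C:6](=[CH2:7])[S@:3](C)=[O:1]`? You make C7-H1 and C6-S3, and you break O1-H1. As drawn, from left to right, this step is a syn addition of a sulfenic acid to an alkyne over five centres, giving the vinyl sulfoxide. What are the two molecules? `[CH:7]#[C:6]CCOC` is a terminal alkyne: C7 carries one hydrogen, and C6 carries a two-carbon chain that ends in a methoxy group. `C[S:3][OH:1]` is the sulfenic acid: S3 bears a methyl group and O1, and O1 bears H1. What is new in the product? C7 and C6 are joined by a double bond, with C7 as a methylene end and C6 holding the sulfur and the chain. S3 is now a sulfoxide sulfur, bearing its methyl group, C6 and O1, and O1 has no hydrogen. The geometries come from B3LYP-D3(BJ)/def2-SVP; the barriers, electronic energies in the gas phase, count from the separated molecules. 8.2 kcal/mol at B3LYP-D3(BJ)/def2-SVP, 9.9 kcal/mol at B3LYP-D3(BJ)/def2-TZVP: this step's barrier moves by +1.7 kcal/mol between the two. In its class the 338 steps computed alike have a median move of +1.7 kcal/mol; the middle eight tenths reach from +1.2 kcal/mol to +2.8 kcal/mol: this step lies inside that span. Take the barrier at B3LYP-D3(BJ)/def2-SVP of a next step computed alike and add the median of its class; the barrier at B3LYP-D3(BJ)/def2-TZVP should lie within 1.1 kcal/mol of that: of the steps counted, eight of ten or more bear that out. Before anything is added, this step's two barriers stand 1.7 kcal/mol apart; the class's median added gives a sum of 9.9 kcal/mol, 0.0 kcal/mol away: within the allowance. This step is one of the 338 steps counted.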